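As drawn, the step brings together the anion `O[O-:2]` and the bromide `C/C=C/[CH2:8][Br:7]`. O2 carries the formal negative charge and is bonded to a second oxygen, which bears the hydrogen. C8 is a methylene carbon that holds Br7 and sits next to a carbon-carbon double bond, whose other end bears a methyl group on the opposite side. O2-C8 forms and C8-Br7 breaks, giving `C/C=C/COO` and `[Br-]`.

From these structures the forecaster reasoned that a primary carbon should be open to attack from the side opposite the bromine. It reasoned that the neighbouring double bond would spread the developing charge and bring the barrier below that of an ordinary primary alkyl bromide. The forecaster thought that the lone pair on the adjacent oxygen would make O2 a stronger nucleophile, and that bromide should leave readily. The forecaster argued that the continuum would stabilise the free anion, so it expected a barrier that is real though not large. For the reaction energy the forecaster reasoned that a stronger bond to carbon would replace a weaker one, and that the charge would pass to an atom expected to carry it comfortably.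

The question of how high the saddle point lies needs a convention: unless something else is named, an energy here is an electronic energy at ωB97M-V/def2-TZVP on geometries from B3LYP-D3(BJ)/ma-def2-SVP (with p functions on hydrogen) in a conductor-like polarizable continuum model of acetonitrile, and a barrier is counted from the separated molecules; the geometries were optimised in that medium too. In that convention the calculation finds a barrier in electronic energy above the separated molecules at ωB97M-V/def2-TZVP//B3LYP-D3(BJ)/ma-def2-SVP (with p functions on hydrogen) in a conductor-like polarizable continuum model of acetonitrile that comes to 1.4 kcal/mol. The blind forecast of 11.0 kcal/mol for the barrier in electronic energy above the separated molecules at ωB97M-V/def2-TZVP//B3LYP-D3(BJ)/ma-def2-SVP (with p functions on hydrogen) in a conductor-like polarizable continuum model of acetonitrile lies 9.6 kcal/mol over the calculated value. For the energy of the step as a whole, the blind forecast of -26.0 kcal/mol for the reaction energy in electronic energy between the separate, relaxed molecules of the two sides at ωB97M-V/def2-TZVP//B3LYP-D3(BJ)/ma-def2-SVP (with p functions on hydrogen) in a conductor-like polarizable continuum model of acetonitrile lies 23.6 kcal/mol over the calculated value.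

The same saddle point can be quoted in other kinds of energy. For the vibrational ground state, going from electronic energy to electronic energy with zero-point energy at B3LYP-D3(BJ)/ma-def2-SVP (with p functions on hydrogen) in a conductor-like polarizable continuum model of acetonitrile moves the barrier, counted from the separated molecules, by 0.6 kcal/mol, which counts as about the same. With the thermal terms, going from electronic energy to enthalpy at B3LYP-D3(BJ)/ma-def2-SVP (with p functions on hydrogen) in a conductor-like polarizable continuum model of acetonitrile moves the barrier, counted from the separated molecules, by 0.4 kcal/mol, which counts as about the same. The next kind is the free energy, where going from electronic energy to free energy (harmonic, 1 atm) at B3LYP-D3(BJ)/ma-def2-SVP (with p functions on hydrogen) in a conductor-like polarizable continuum model of acetonitrile raises the barrier, counted from the separated molecules, by 10.6 kcal/mol. With the low modes treated separately, the optimised structures yield a barrier in free energy (low modes after Grimme, 1 atm) above the separated molecules at ωB97M-V/def2-TZVP//B3LYP-D3(BJ)/ma-def2-SVP (with p functions on hydrogen) in a conductor-like polarizable continuum model of acetonitrile that comes to 12.5 kcal/mol. The standard state of a free energy for dissolved species is the reference concentration assigned to each of them, in place of the reference pressure of an ideal gas. Referred to that concentration, the step has a barrier in free energy (low modes after Grimme, 1 M) above the separated molecules at ωB97M-V/def2-TZVP//B3LYP-D3(BJ)/ma-def2-SVP (with p functions on hydrogen) in a conductor-like polarizable continuum model of acetonitrile that comes to 10.6 kcal/mol.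

What remains is the level of theory on unchanged geometries: with the saddle point and the minima on both sides kept as optimised at B3LYP-D3(BJ)/ma-def2-SVP (with p functions on hydrogen), the barrier in electronic energy above the separated molecules in a conductor-like polarizable continuum model of acetonitrile comes to -0.1 kcal/mol at B3LYP-D3(BJ)/ma-def2-SVP (with p functions on hydrogen), 1.4 kcal/mol at M06-2X/def2-TZVP, 2.2 kcal/mol at ωB97X-D/def2-TZVP and 1.4 kcal/mol at ωB97M-V/def2-TZVP.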